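Both reactants, `CO[C:3]1=[CH:4][CH:6]=[CH:1][C@@H:7]1[SiH3:2]` and `[SiH3:2][C@@H:7]1[CH:1]=[CH:6][CH:4]=[C:3]1C1OCCO1`, are cyclopentadienes that carry a silyl group on the saturated ring carbon C7. The varied group sits on the neighbouring ring carbon C3: a methoxy group in one member, a dioxolanyl group in the other. In the step `CO[C:3]1=[CH:4][CH:6]=[CH:1][C@@H:7]1[SiH3:2]>>CO[C@@:3]1([SiH3:2])[CH:4]=[CH:6][CH:1]=[CH:7]1`, the silicon atom Si2 moves from C7 to C3: Si2-C3 forms and Si2-C7 breaks. The double bonds shift around the ring as drawn: C3-C4 and C6-C1 each drop to a single bond, while C4-C6 and C7-C1 each rise to a double bond. The one change in the structure therefore stands on an atom that gains a bond.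

The forecaster pictured a bridged transition state in which the ring would carry partial negative charge. The forecaster expected the methoxy group to lower the reactant through conjugation with the diene and to lose that conjugation as C3 became saturated. It reasoned that the oxygen lone pair would also destabilise the bridged structure. The forecaster judged that the dioxolanyl group would have no such conjugation and would slightly stabilise the charge by induction. The forecaster concluded that the dioxolanyl member would have the lower barrier and it guessed a value for the gap.

Energies are given in electronic energy at ωB97M-V/def2-TZVP//B3LYP-D3(BJ)/def2-SVP in the gas phase, unless something else is named, and a barrier is counted from the reactant at its lowest located minimum. The blind forecast that the 1,3-dioxolan-2-yl member would have the lower barrier holds: the barrier in electronic energy above the reactant at its lowest located minimum at ωB97M-V/def2-TZVP//B3LYP-D3(BJ)/def2-SVP in the gas phase for the methoxy member, 19.3 kcal/mol, is higher than that for the 1,3-dioxolan-2-yl member, 12.9 kcal/mol. For the size of the difference, the blind forecast of 2.0 kcal/mol for the gap by which the 1,3-dioxolan-2-yl member would lie below the other, both barriers taken in electronic energy above the reactant at its lowest located minimum at ωB97M-V/def2-TZVP//B3LYP-D3(BJ)/def2-SVP in the gas phase, came out 4.4 kcal/mol too small. Set side by side, the barrier in electronic energy above the reactant at its lowest located minimum at ωB97M-V/def2-TZVP//B3LYP-D3(BJ)/def2-SVP in the gas phase of the 1,3-dioxolan-2-yl member lies 6.4 kcal/mol below that of the methoxy member.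

What do the two transition states look like? The charges are IAO charges and the bond orders are of Wiberg's kind, in the IAO basis, at B3LYP-D3(BJ)/def2-SVP. The varied group stands on C3. The bond to ask about next is Si2-C3, and then Si2-C7. At the carbon that holds the group, Si2-C3 at the transition state of the 1,3-dioxolan-2-yl member, 2.19 Å, is longer than that bond at the transition state of the methoxy member, 2.13 Å. At the carbon that Si2 leaves, Si2-C7 at the transition state of the 1,3-dioxolan-2-yl member, 2.14 Å, is shorter than that bond at the transition state of the methoxy member, 2.24 Å. Within the methoxy member, Si2-C3 at the transition state of the methoxy member, 2.13 Å, is shorter than Si2-C7, 2.24 Å, and the transition state of the methoxy member is late. Turning to the other member, Si2-C3 at the transition state of the 1,3-dioxolan-2-yl member, 2.19 Å, is longer than Si2-C7, 2.14 Å, and the transition state of the 1,3-dioxolan-2-yl member is central.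

Turning to the reacting atoms, the charge on C3 at the transition state of the 1,3-dioxolan-2-yl member, -0.11 e, is more negative than that at the transition state of the methoxy member, 0.09 e. At the two other reacting atoms, the two members are about the same in the charge on Si2 and the charge on C7, all at the transition state. Where the step ends, at the products `COC1([SiH3])C=CC=C1` and `[SiH3]C1(C2OCCO2)C=CC=C1`, the reaction energy in electronic energy between the separate, relaxed molecules of the two sides at ωB97M-V/def2-TZVP//B3LYP-D3(BJ)/def2-SVP in the gas phase for the 1,3-dioxolan-2-yl member, 2.1 kcal/mol, is lower than that for the methoxy member, 14.1 kcal/mol. For comparison, at the level of the geometries, the barrier in electronic energy above the reactant at its lowest located minimum at B3LYP-D3(BJ)/def2-SVP in the gas phase for the methoxy member, 20.9 kcal/mol, is higher than that for the 1,3-dioxolan-2-yl member, 14.5 kcal/mol.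

Does the Si2-C7 distance at the transition state go along with the barrier here?

In this pair the lower barrier in electronic energy above the reactant at its lowest located minimum at ωB97M-V/def2-TZVP//B3LYP-D3(BJ)/def2-SVP in the gas phase goes with the shorter Si2-C7 distance at the transition state.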